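Student: The same ring bonds break whether the lactone gives the Z-diene or the E-diene, so which transition state has the higher barrier, and by how much?

Start with what the drawing tells you. The Z-alkene path begins from `O=[C:6]1[CH2:3][CH:5]=[CH:8][C@@H:9](C(F)(F)F)[O:1]1`, a six-membered lactone. O1 is the ring oxygen; it is bonded to the carbonyl carbon C6 on one side and to C9 on the other. C9 carries the trifluoromethyl group and a hydrogen. Next to C9 comes the ring double bond between C8 and C5, and then the methylene carbon C3, which closes the ring back to C6. The E-alkene path begins from `O=[C:6]1[CH2:3][CH:5]=[CH:8][C@H:9](C(F)(F)F)[O:1]1`, the mirror image at C9, with the same connections. The hand drawn is arbitrary: either enantiomer can take either path.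

The fork lies in the product alone. On either path C3-C6 breaks and C9-O1 breaks. C6 and O1 leave as carbon dioxide, `O=C=O`, and the four remaining ring carbons become a diene. C3-C5 rises to a double bond, C8-C9 rises to a double bond, C6-O1 rises to a double bond, and C5-C8 drops to a single bond. One path ends in `[CH2:3]=[CH:5]/[CH:8]=[CH:9]\C(F)(F)F`, the other in `[CH2:3]=[CH:5]/[CH:8]=[CH:9]/C(F)(F)F`, and the two dienes differ in the side of the new C8-C9 double bond on which the trifluoromethyl group ends up.

What would one expect from the structures alone? The forecaster reasoned that the two lactones, being mirror images, should have equal energy, so that any difference would have to lie in the transition structures. The forecaster pictured the trifluoromethyl group pointing either outward from the forming diene, which would give the E-alkene, or inward, which would give the Z-alkene, but mistakenly took the inward group to point toward the hydrogen on C5, when the ring directs it toward a hydrogen on C3. On that premise it reasoned that the inward group would be pressed against the hydrogen on C5 while the diene shape should already be developed. It thought that the inductive pull of the group would act alike in both arrangements. The forecaster expected that the E-alkene path would have the lower barrier, and it expected only a few units of repulsion as the gap.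

A convention before any energy: what follows is electronic energy at ωB97M-V/def2-TZVP on geometries from B3LYP-D3(BJ)/def2-SVP in the gas phase wherever nothing else is named, with each barrier counted from the reactant at its lowest located minimum. On the order of the two barriers, the blind forecast that the E-alkene path would have the lower barrier holds: the barrier in electronic energy above the reactant at its lowest located minimum at ωB97M-V/def2-TZVP//B3LYP-D3(BJ)/def2-SVP in the gas phase on the Z-alkene path, 57.4 kcal/mol, is higher than that on the E-alkene path, 49.7 kcal/mol. As for the size of the difference, the blind forecast of 3.0 kcal/mol for the gap by which the E-alkene path would lie below the other, both barriers taken in electronic energy above the reactant at its lowest located minimum at ωB97M-V/def2-TZVP//B3LYP-D3(BJ)/def2-SVP in the gas phase, came out 4.7 kcal/mol too small.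

Now follow each path to its saddle point. The optimised Z-alkene structure shows lengths of 1.82 Å for C3-C6 and 2.15 Å for C9-O1 at the Z-alkene transition state. Its E-alkene counterpart has lengths of 1.79 Å for C3-C6 and 2.12 Å for C9-O1 at the E-alkene transition state. To speak of how far each bond has come we need a definition: by bond order is meant the Wiberg bond order in the IAO basis, by charge the IAO charge, at B3LYP-D3(BJ)/def2-SVP. With that in hand, at the Z-alkene transition state, C9-O1 is further along than C3-C6, and at the E-alkene transition state, C9-O1 is further along than C3-C6. On the position along the path, the transition state is central in both paths. Setting the two saddle points side by side, the two paths are about the same in the C9-O1 distance, the charge on C3, the charge on C9, the charge on O1 and the charge on C6, all at the transition state.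

The product sides can be compared as well: the reaction energy in electronic energy between the separate, relaxed molecules of the two sides at ωB97M-V/def2-TZVP//B3LYP-D3(BJ)/def2-SVP in the gas phase on the Z-alkene path, 3.4 kcal/mol, is higher than that on the E-alkene path, 0.6 kcal/mol.

That leaves your question. In the calculation, the barrier in electronic energy above the reactant at its lowest located minimum at ωB97M-V/def2-TZVP//B3LYP-D3(BJ)/def2-SVP in the gas phase of the Z-alkene path lies 7.7 kcal/mol above that of the E-alkene path, and the E-alkene path is favoured over the Z-alkene path, of the paths computed.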